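I start with the left side of the arrow. The first molecule is `CC[N+:6](=[CH2:9])[O-:5]`. N6 carries an ethyl group and a formal plus charge. O5 sits on N6 with the formal minus charge, and C9 is a methylene end, double-bonded to N6. The second molecule is `Clc1ccc([C:4]#[CH:8])cc1`. C4 carries the chlorophenyl ring, and C8 is the terminal carbon with its hydrogen. Now the whole step as drawn: `CC[N+:6](=[CH2:9])[O-:5].Clc1ccc([C:4]#[CH:8])cc1>>CC[N:6]1[CH2:9][C:4](c2ccc(Cl)cc2)=[CH:8][O:5]1`.

The step drawn here, read from left to right, is a 1,3-dipolar cycloaddition of a nitrone to an alkyne.

I read the changes off the drawing. Two bonds form: C9-C4 and O5-C8. C9-N6 drops to a single bond. C4-C8 drops to a double bond. The chlorophenyl ring stays on C4. At the saddle point the reacting atoms form a ring of five atoms.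

Now I fix the structures. The saddle point and the minima on both sides were optimised at B3LYP-D3(BJ)/def2-SVP. Every other level here is a single point on those structures. Two questions are open. How high is the barrier at each level? How far does each level stand from the geometry's own level?

Unless something else is named, barriers are counted from the separated molecules and given in electronic energy, in the gas phase, at B3LYP-D3(BJ)/def2-SVP.

I begin at the geometry's own level. The calculation gives this step a barrier of 9.4 kcal/mol in electronic energy above the separated molecules at B3LYP-D3(BJ)/def2-SVP in the gas phase. Beside it stands a reaction energy that comes to -50.1 kcal/mol in electronic energy between the separate, relaxed molecules of the two sides at B3LYP-D3(BJ)/def2-SVP in the gas phase.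

Next I take the dispersion term away and keep the basis set. That leaves a barrier of 17.1 kcal/mol in electronic energy above the separated molecules at B3LYP/def2-SVP//B3LYP-D3(BJ)/def2-SVP in the gas phase. With it comes a reaction energy that comes to -44.0 kcal/mol in electronic energy between the separate, relaxed molecules of the two sides at B3LYP/def2-SVP//B3LYP-D3(BJ)/def2-SVP in the gas phase. At B3LYP-D3(BJ)/def2-SVP, in electronic energy, the D3(BJ) dispersion term lowers the barrier, counted from the separated molecules, by 7.7 kcal/mol.

Now I put the dispersion term back and change the basis set alone. This step now has a barrier of 13.9 kcal/mol in electronic energy above the separated molecules at B3LYP-D3(BJ)/def2-TZVP//B3LYP-D3(BJ)/def2-SVP in the gas phase. Next to it I write a reaction energy that comes to -42.5 kcal/mol in electronic energy between the separate, relaxed molecules of the two sides at B3LYP-D3(BJ)/def2-TZVP//B3LYP-D3(BJ)/def2-SVP in the gas phase. In electronic energy in the gas phase, the change from B3LYP-D3(BJ)/def2-SVP to B3LYP-D3(BJ)/def2-TZVP//B3LYP-D3(BJ)/def2-SVP raises the barrier, counted from the separated molecules, by 4.5 kcal/mol.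

Then I turn to a level with another functional and the basis set I just used. Here the step has a barrier of 15.0 kcal/mol in electronic energy above the separated molecules at M06-2X/def2-TZVP//B3LYP-D3(BJ)/def2-SVP in the gas phase. I note a reaction energy that comes to -47.3 kcal/mol in electronic energy between the separate, relaxed molecules of the two sides at M06-2X/def2-TZVP//B3LYP-D3(BJ)/def2-SVP in the gas phase. In electronic energy in the gas phase, the change from B3LYP-D3(BJ)/def2-SVP to M06-2X/def2-TZVP//B3LYP-D3(BJ)/def2-SVP raises the barrier, counted from the separated molecules, by 5.6 kcal/mol.

Last comes a level with a third functional and the basis set I started from. The step now shows a barrier of 7.7 kcal/mol in electronic energy above the separated molecules at PBE0-D3(BJ)/def2-SVP//B3LYP-D3(BJ)/def2-SVP in the gas phase. I set down a reaction energy that comes to -57.6 kcal/mol in electronic energy between the separate, relaxed molecules of the two sides at PBE0-D3(BJ)/def2-SVP//B3LYP-D3(BJ)/def2-SVP in the gas phase. In electronic energy in the gas phase, the change from B3LYP-D3(BJ)/def2-SVP to PBE0-D3(BJ)/def2-SVP//B3LYP-D3(BJ)/def2-SVP lowers the barrier, counted from the separated molecules, by 1.7 kcal/mol.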